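`CC[S@:2](=O)C1OCCO1.C[C:7](=[O:5])[O:6][OH:3]`

Reading the drawing for later: S2 of the sulfoxide carries an ethyl group, one oxygen and a carbon of a five-membered ring, and that ring carbon sits between the two ring oxygens. The peracid has a methyl group on C7, which is double-bonded to O5 and single-bonded to O6. O6 is the inner oxygen of the peroxide link; O3 is the outer one and bears H3. The step as drawn: `CC[S@:2](=O)C1OCCO1.C[C:7](=[O:5])[O:6][OH:3]>>CC[S@:2](=O)(C1OCCO1)=[O:3].C[C:7]([OH:5])=[O:6]`.

As drawn, from left to right, this step is an oxidation of a sulfoxide to a sulfone by a peracid. The barrier is computed for the neutral sulfoxide and the neutral peracid in the gas phase, so it gives no rate, and this step alone does not show how a sulfoxide compares with its sulfide.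

Two bonds form and two break. O3 changes partners: S2-O3 forms and O3-O6 breaks, which leaves S2 bearing two oxygens in the sulfone. H3 changes partners too: O3-H3 breaks and H3-O5 forms. Around C7, the C7-O5 bond drops to a single bond and O6-C7 rises to a double bond. What is left of the peracid is a carboxylic acid, with O6 as its carbonyl oxygen and O5 as its hydroxyl oxygen.

Gas phase, electronic energies, barriers from the separated molecules; the geometries come from B3LYP-D3(BJ)/def2-SVP. 8.1 kcal/mol at B3LYP/def2-SVP, 3.5 kcal/mol at B3LYP-D3(BJ)/def2-SVP: this step's barrier moves by -4.6 kcal/mol between the two. That move has a median of -4.5 kcal/mol in its class (44 steps computed alike) and runs from -5.2 kcal/mol to -3.3 kcal/mol in eight of ten: this step lies inside that span. For a next step of this class computed alike, add the class's median to its barrier at B3LYP/def2-SVP and allow 1.2 kcal/mol either way for the barrier at B3LYP-D3(BJ)/def2-SVP: in the class itself that held for eight of ten or more of the steps. This step itself: 8.1 kcal/mol at B3LYP/def2-SVP against 3.5 kcal/mol at B3LYP-D3(BJ)/def2-SVP, 4.6 kcal/mol apart; with the median added 3.6 kcal/mol, 0.1 kcal/mol apart: within the allowance. This step is one of the 44 steps counted.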